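`C[C:3]1=[C:9](C)[CH:4]1[N:5](O)O`

In the reactant, methyl groups sit on C3 and C9, the two ends of the ring double bond, while C4, the third ring atom, carries one hydrogen and N5, the nitrogen of a dihydroxyamino group: `C[C:3]1=[C:9](C)[CH:4]1[N:5](O)O>>C[C:3]1([N:5](O)O)[C:9](C)=[CH:4]1`. The bonds that change in this step: a carbon-nitrogen bond forms, a carbon-nitrogen bond breaks, a carbon-carbon single bond becomes a double bond and a carbon-carbon double bond becomes a single bond; the members of its class, steps that start from one molecule, drawn from two public data sets and recomputed here, share this pattern. The class takes in which changing bonds share an atom and leaves out all else in a structure; in size the members go up to 9 non-hydrogen atoms. The reactant is a cyclopropene, a three-membered carbon ring with one double bond in it. N5 bears two hydroxy groups, and its remaining bond is the single bond to C4. No atom in either structure carries a formal charge. C4 is bonded directly to C3, so the carbon that gives up the nitrogen group and the carbon that receives it are ring neighbours. The C4-N5 bond breaks, and the new N5-C3 bond forms at the methyl-bearing ring carbon. In the same step C3-C9 drops to a single bond and C4-C9 rises to a double bond. In the product the double bond joins C4, now bearing one hydrogen, to C9, and C3 is a saturated ring carbon bearing a methyl group and the dihydroxyamino group. The two barriers are taken from the minimum at the reactant end of the path; one level serves throughout, B3LYP-D3(BJ)/def2-SVP in the gas phase, for geometries and harmonic frequencies too; in this class one molecule passes through the saddle point. At absolute zero the vibrations still hold energy, the zero-point energy; its change up to the saddle point corrects the electronic barrier. -2.5 kcal/mol: that is the correction of this step, whose barrier is 58.0 kcal/mol in electronic energy and 55.5 kcal/mol with zero-point energy. Four in five of 165 counted steps of the class show a correction from -2.9 kcal/mol to -1.1 kcal/mol, median -1.8 kcal/mol; this step's correction lies inside that range. With only the electronic barrier of a further step in hand: take off 1.8 kcal/mol, keep 1.1 kcal/mol as margin; at least four of five counted steps lay inside. 58.0 kcal/mol less 1.8 kcal/mol leaves 56.2 kcal/mol; computed: 55.5 kcal/mol; the gap, 0.7 kcal/mol, lies inside the margin.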